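The forecaster could see the structures, the bonds that change, the level, the medium and what was asked. It could see no number of the calculation. The step as drawn is `Clc1ccc(-c2ccccc2[C:3]2=[CH:4][C:5](=[O:2])[C:1](=[O:10])[O:9]2)cc1>>Clc1ccc(-c2ccccc2[C:3]([CH:4]=[C:5]=[O:2])=[O:9])cc1.[C-:1]#[O+:10]`. As drawn, from left to right, this step is a loss of carbon monoxide from a furan-2,3-dione to an alpha-oxoketene.

What can be read off the drawing? The reactant holds a five-membered ring. O9 links C1 to C3, C3 and C4 share the double bond of the ring, and C3 also carries the aryl group with its chlorophenyl neighbour. C5 bears O2 and C1 bears O10, so two carbonyl groups stand side by side. O9-C1 and C1-C5 break, and C1 leaves with O10 as carbon monoxide. In the open chain, O9-C3 rises to a double bond, C4-C3 drops to a single bond and C5-C4 rises to a double bond, while in the departing fragment C1-O10 rises to a triple bond.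

Which of the two breaking bonds should stretch further at the transition state? The forecaster reasoned that the bond between the two carbonyl carbons was intrinsically weak. Stretching it should let C5 begin to form the ketene with C4. The forecaster expected O9-C1 to lag, because lone pair donation from oxygen into the C1 carbonyl should strengthen that ester type bond. It pictured C1-C5 stretched a good way and O9-C1 only moderately lengthened.

Where on the path should the transition state fall? The forecaster concluded that one bond largely broken and the other only partly broken would place it around the middle.

And the height of the climb? The forecaster reasoned that the alpha-oxoketene and carbon monoxide would not be strongly stabilized electronically, and that the step would need appreciable heating.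

Now the calculation, and the ring oxygen's bond to C1 comes up for inspection. Along the path, the computed structures pass from an O9-C1 distance of 1.39 Å at the reactant end of the path to an O9-C1 distance of 2.06 Å at the transition state. The forecast of 1.72 Å for O9-C1 is 0.34 Å shorter than the calculated value.

Next, the bond between the two carbonyl carbons. It runs from a C1-C5 distance of 1.56 Å at the reactant end of the path to a C1-C5 distance of 2.06 Å at the transition state. The forecast of 2.10 Å for C1-C5 is 0.04 Å longer than the calculated value and counts as a hit.

How far have the two bonds come in electronic terms? For this question, by bond order is meant the Wiberg bond order in the IAO basis, by charge the IAO charge, at B3LYP-D3(BJ)/def2-SVP. The optimised saddle point has an O9-C1 bond order of 0.26 at the transition state and a C1-C5 bond order of 0.37. O9-C1 has made 74% of its change in bond order, and C1-C5 has made 58% of its change in bond order. The forecast that O9-C1 would lag behind C1-C5 does not hold. The two breaking bonds have made 66% of their change in bond order on average, and the pair shows a synchronicity of 0.87 at the transition state. The blind forecast that the transition state would be central does not hold: the transition state is late.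

What is the sequence along the path? The path runs in one stage, and along the path O9-C1 changes before C1-C5.

What do the remaining bonds look like at that point? The departing fragment shows a C1-O10 bond order of 2.38 at the transition state. In the chain that stays behind, the calculation has an O9-C3 bond order of 1.55, a C5-C4 bond order of 1.44 and a C4-C3 bond order of 1.21. The ketene end carries an O2-C5 bond order of 1.94. At the departing carbon, the path leads from a charge of 0.47 e on C1 at the reactant end of the path to a charge of 0.27 e on C1 at the transition state.

That leaves the energies of the step. As a convention for them, unless something else is named, an energy here is an electronic energy at B3LYP-D3(BJ)/def2-TZVP on geometries from B3LYP-D3(BJ)/def2-SVP in the gas phase, and a barrier is counted from the minimum at the reactant end of the path. For the step as a whole, the calculation arrives at a reaction energy in electronic energy between the minima at the two ends of the path at B3LYP-D3(BJ)/def2-TZVP//B3LYP-D3(BJ)/def2-SVP in the gas phase that comes to 12.4 kcal/mol. For the climb to the saddle point, it arrives at a barrier in electronic energy above the minimum at the reactant end of the path at B3LYP-D3(BJ)/def2-TZVP//B3LYP-D3(BJ)/def2-SVP in the gas phase that comes to 24.8 kcal/mol. The blind forecast of 32.0 kcal/mol for the barrier in electronic energy above the minimum at the reactant end of the path at B3LYP-D3(BJ)/def2-TZVP//B3LYP-D3(BJ)/def2-SVP in the gas phase lies 7.2 kcal/mol over the calculated value.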